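A: The forecaster thought of an ene-type rearrangement on seeing `[CH2:3]=[CH:7]C[CH:5]1C[CH:1]1[NH2:2]` next to `[H]/[N:2]=[CH:1]/C[CH:5]1C[CH:7]1[CH3:3]`. As drawn, H2 leaves N2 for the terminal alkene carbon C3. C7 is joined to C5 in the product, and the cyclopropane bond C5-C1 is gone.

B: What is left of the small ring?

A: The ring methylene stays on C1 and C5 in the reactant. In the product another methylene bridges C5 and C7, so a three-membered ring is drawn on both sides. The forecaster reasoned that whatever the old ring gave back would largely be paid again for the new one.

B: And the hydrogen donor?

A: The forecaster judged the amine hydrogen to be firmly bound, so it expected the transfer to be no easy one. It thought the plain terminal alkene would offer no help. The forecaster concluded that the barrier should be high, with the opening ring expected to take only a small amount off it.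

B: Where along the path did it put the saddle point?

A: The forecaster assumed a reaction close to thermoneutral, so the transition state should sit in the middle of the path. H2 was expected roughly midway, with C3-H2 still stretched. C5-C1 should be considerably elongated, in the forecaster's view, while the carbon frame would turn to let C5 reach C7.

B: Then to the optimised saddle point. What is its shape?

A: The reacting atoms form a ring of six, and the path has a single stage. For the hydrogen, the structure has C3-H2 at 1.30 Å at the transition state, set against C3-H2 at 1.10 Å at the product end of the path.

B: The blind forecast of 1.45 Å for C3-H2 at the transition state is 0.15 Å longer than the calculated value and counts as a hit. And the bond that H2 gives up?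

A: It starts with N2-H2 at 1.02 Å at the reactant end of the path, and the saddle point shows N2-H2 at 1.47 Å at the transition state.

B: Now the cyclopropane bond.

A: The reactant minimum has C5-C1 at 1.51 Å at the reactant end of the path, and the calculation finds C5-C1 at 1.83 Å at the transition state. On that length, the forecast of 2.15 Å for C5-C1 is 0.32 Å longer than the calculated value.

B: And its counterpart, C5-C7?

A: There the geometry gives C5-C7 at 2.11 Å, to be set beside C5-C7 at 1.50 Å at the product end of the path.

B: Lengths are one gauge. How far have the bonds come in bond order?

A: A word on definitions: the bond orders are of Wiberg's kind, in the IAO basis and the charges are IAO charges, at B3LYP-D3(BJ)/def2-SVP. C3-H2 has covered 59% of the way to its product bond order at the transition state, and N2-H2 has covered 61% of the way to its product bond order. For the carbon frame, C5-C1 has covered 42% of the way to its product bond order, and C5-C7 has covered 34% of the way to its product bond order.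

B: How do the hydrogen and the frame compare?

A: At the transition state, C3-H2 is further along than C5-C7, and at the transition state, C5-C1 is less advanced than N2-H2. The analysis also yields a synchronicity of 0.85 at the transition state.

B: And over all four bonds?

A: On average the four forming and breaking bonds stand at 49% of their change in bond order at the transition state. The blind forecast that the transition state would be central holds: this is a central transition state.

B: Does H2 carry much charge as it crosses?

A: The hydrogen bears 0.23 e on H2 at the reactant end of the path and 0.16 e on H2 at the transition state. Its receiving carbon has -0.31 e on C3 at the reactant end of the path and -0.40 e on C3 at the transition state.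

B: That leaves the energies. Under which convention?

A: The level is ωB97M-V/def2-TZVP//B3LYP-D3(BJ)/def2-SVP in the gas phase and the energies are given in electronic energy, unless something else is named; a barrier is counted from the minimum at the reactant end of the path. The two ends of the path are linked by a reaction energy in electronic energy between the minima at the two ends of the path at ωB97M-V/def2-TZVP//B3LYP-D3(BJ)/def2-SVP in the gas phase that comes to -7.1 kcal/mol. At this level, that is more downhill than the nearly thermoneutral reaction the forecaster assumed.

B: How high is the climb?

A: The saddle point stands for a 72.3 kcal/mol barrier in electronic energy above the minimum at the reactant end of the path at ωB97M-V/def2-TZVP//B3LYP-D3(BJ)/def2-SVP in the gas phase.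

B: The blind forecast of 40.0 kcal/mol for the barrier in electronic energy above the minimum at the reactant end of the path at ωB97M-V/def2-TZVP//B3LYP-D3(BJ)/def2-SVP in the gas phase lies 32.3 kcal/mol under the calculated value.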